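I read a drawing before any numbers. Start with what sits on the reacting atoms in `FC(F)(F)[C:1](=[CH2:8])[CH2:9][N:5]=[N+:4]=[N-:2]>>FC(F)(F)[C:1]([CH2:8][N:2]=[N+:4]=[N-:5])=[CH2:9]`. C1 carries the trifluoromethyl group and is the middle carbon of the allyl unit. On the left it has a double bond to the methylene end C8 and a single bond to the methylene C9. C9 holds the azide through N5; then come N4, with the formal plus charge, and N2, with the formal minus charge. On the right the trifluoromethyl group is still on C1, but C8 holds the azide through N2, and N5 is the end nitrogen with the formal minus charge. Both C8 and C9 carry two hydrogens on each side of the arrow.

Counted from one end, the chain runs C8, C1, C9, N5, N4, N2, six atoms in all. N5-C9 breaks, in the middle of that chain, and N2-C8 forms, joining its two ends. C9-C1 rises to a double bond and C1-C8 drops to a single bond. The step drawn here, read from left to right, is a [3,3]-sigmatropic shift of an allylic azide (Winstein rearrangement). The molecules on the two sides of this step are the same, though atoms have changed places: the step is degenerate.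

Now for the numbers, and the ground rules they come under. Unless something else is named, barriers are counted from the minimum at the reactant end of the path and given in electronic energy, in the gas phase, at B3LYP-D3(BJ)/def2-SVP. Bond orders are Wiberg bond orders in the IAO basis and charges are IAO charges. The path runs in one stage.

Where does the transition state lie? The transition state comes at 50% of the stretch of the path in which the bonds change. The bonds to watch at that spot are N2-C8 and N5-C9. At 50% of the stretch of the path in which the bonds change, the electronic energy at B3LYP-D3(BJ)/def2-SVP in the gas phase is 26.2 kcal/mol above the minimum at the reactant end of the path, with N2-C8 at 2.05 Å (bond order 0.40), N5-C9 at 2.05 Å (0.39).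

How high is the barrier that a chemist holding this azide has to get over? The calculation gives a 26.2 kcal/mol barrier above the minimum at the reactant end of the path, in electronic energy at B3LYP-D3(BJ)/def2-SVP in the gas phase. Beside it stands a 27.6 kcal/mol barrier above the minimum at the reactant end of the path, in electronic energy at ωB97M-V/def2-TZVP//B3LYP-D3(BJ)/def2-SVP in the gas phase.

How far have the forming and breaking bonds come at the transition state? At the transition state the two forming and breaking bonds stand, on average, at 50% of their change in bond order; under 40% counts as early and over 60% as late, so it is central; the per cent of the stretch measures something else, the place on the way.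

Next the atoms to look at are C8 and C9, with their nitrogens N2 and N5. At 100% of the stretch of the path in which the bonds change, the electronic energy at B3LYP-D3(BJ)/def2-SVP in the gas phase is 8.2 kcal/mol above the minimum at the reactant end of the path, with N2-C8 at 1.52 Å (bond order 0.89), N5-C9 at 2.67 Å (0.04). The point at 100% of that stretch is not the path's end: its energy stands 8.2 kcal/mol above the minimum at the product end of the path. The whole step comes out with a reaction energy that comes to 0.0 kcal/mol between the minima at the two ends of the path, in electronic energy at B3LYP-D3(BJ)/def2-SVP in the gas phase.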